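How high is the barrier for `n1(C2CC2)c2cc(N3CC(N(CC)[C:7](=[O:2])[O:5][C:9](C)([CH3:1])C)C3)c(cc2c(=O)c(C(O)=O)c1)F>>C1(n2cc(C(O)=O)c(=O)c3cc(F)c(cc32)N2CC(C2)N([C:7](=[O:5])[OH:2])CC)CC1.[C:9](C)(C)=[CH2:1]`, and where does H1 stand between C1 and O2 in the transition structure?

The forecaster's first thought on seeing these structures was that O2 would take H1 from C1 and that the O5-C9 bond would break in the same cyclic act. Before we follow that thought, let us read the drawing carefully.

In kind, the step is a loss of isobutene from a tert-butyl carbamate.

In the reactant, C7 is the carbonyl carbon of the carbamate group, bound to the nitrogen, to O2 and to O5. O5 links C7 to C9, the central carbon of the tert-butyl group, and C1 is a methyl carbon on C9 that carries H1. Comparing the two sides of the drawing, O2-H1 forms, while O5-C9 and C1-H1 break. C7-O2 becomes single, C7-O5 becomes double, and C9-C1 becomes a double bond in isobutene.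

Now back to the forecast. The forecaster pictured a transition state like a tert-butyl cation paired with a carbamate anion, because a tertiary C9 should carry positive charge well. It reasoned that donation from the nitrogen into the carbonyl should make O2 more basic and put the barrier somewhat below that of a tert-butyl ester. The forecaster argued that charge separation would get no help in the gas phase. It also expected a free energy barrier close to the enthalpy barrier. For H1, the forecaster reasoned that a cation-like methyl group would be a strong acid and O2 a strong base. The proton should then sit near the centre between C1 and O2, slightly closer to O2.

With those expectations in hand, we can open the calculation.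

Both energies and geometries were computed with a neural network potential, OrbMol v2. The potential was fitted to ωB97M-V in def2-TZVPD. A small network taught on like steps at the potential's target DFT level adjusted the electronic energies and left the geometries unchanged. Counting starts at the minimum at the start of the path, with gas-phase free energy (298 K and 1 atm, low modes after Grimme).

Your first question concerns the height of the step, and the calculation arrives at an activation barrier of 34.3 kcal/mol. The blind forecast of 36.0 kcal/mol for the barrier came out 1.7 kcal/mol too high. The step carries an 8.7 kcal/mol reaction energy, between the minima at either end, the products lying together as one complex. The barrier is that of a single initial conformer.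

Next, the geometry, one bond at a time. For the carbon-oxygen bond that breaks, the calculation finds an O5-C9 length of 1.47 Å at the path's reactant end and an O5-C9 distance of 2.20 Å at the saddle. GFN2-xTB gave the Wiberg bond orders. On that scale, the saddle point has O5-C9 with a bond order of 0.20 in the transition structure and C9-C1 with a bond order of 1.36. Around C7 stand C7-O2 with a bond order of 1.34 and C7-O5 with a bond order of 1.41. The two bonds to H1 appear as C1-H1 with a bond order of 0.54 and O2-H1 with a bond order of 0.28.

That brings us to your second question, the place of H1. On the carbon side, the optimised structures give C1-H1 of length 1.09 Å in the path's first minimum and a C1-H1 distance of 1.25 Å at the saddle. The forecast of 1.33 Å for C1-H1 proved 0.08 Å too long. On the oxygen side, the computed structures give O2-H1 of length 0.98 Å at the path's product end and an O2-H1 distance of 1.41 Å at the saddle. The forecast of 1.30 Å for O2-H1 was 0.11 Å too short. The correction enters the electronic energy only, and the thermal terms are the potential's own.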